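The bonds to be made and broken carry the labels of the reaction as drawn, `C[C-:3](C)[NH+:1]=[C:8](N)N.[CH4:4]>>C[C:3](C)([NH:1][CH:8](N)N)[CH3:4]`: C3-C4 and C8-H4 form, and C4-H4 breaks. The steps of one class all share one pattern of changing bonds between the same elements; in this step a carbon-carbon bond forms, a carbon-hydrogen bond forms, a carbon-hydrogen bond breaks and a carbon-nitrogen double bond becomes a single bond; the members are steps that start from two molecules, taken from a public data set and computed anew. In the steps of one class the same bonds change and the same ones share an atom; the members have at most 10 non-hydrogen atoms. The first reactant, `C[C-:3](C)[NH+:1]=[C:8](N)N`, is neutral overall and carries two opposite formal charges on adjacent atoms. C3 bears two methyl groups, the formal negative charge and a bond to N1. N1 bears one hydrogen and the formal positive charge, and a double bond joins it to C8. C8 carries two amino groups and has no hydrogen of its own. The three atoms C3, N1 and C8 make up a chain, with C3 and C8 at its two ends. The second reactant, `[CH4:4]`, is methane, in which C4 bears H4 and three further hydrogens. Two molecules enter the step and one leaves it, and methane is split across the ends of the chain: its methyl group is attached to C3 and the former H4 is attached to C8. In the product, `C[C:3](C)([CH3:4])[NH:1][CH:8](N)N`, C3 bears three methyl groups and N1, and C8 bears the former H4, N1 and the two amino groups. N1 is an uncharged nitrogen with one hydrogen and single bonds to C3 and C8. The two barriers told here count from the separated molecules; in this class two molecules meet at the saddle point; all at B3LYP-D3(BJ)/def2-SVP in the gas phase, the geometries and harmonic frequencies too. The zero-point energy is the vibrational energy left at absolute zero; the saddle point's share less the starting point's is added to the electronic barrier. This step's barrier goes from 26.7 kcal/mol in electronic energy to 26.6 kcal/mol with zero-point energy: by -0.1 kcal/mol. Among 64 steps of this class the correction runs from -1.6 kcal/mol to -0.2 kcal/mol in four cases of five, with -0.9 kcal/mol as its median; the step told here lies over that range. A margin of 0.7 kcal/mol around the electronic barrier less 0.9 kcal/mol took in at least four in five of these steps: keep it for a further step. 26.7 kcal/mol less 0.9 kcal/mol leaves 25.8 kcal/mol; computed: 26.6 kcal/mol; the gap, 0.8 kcal/mol, lies outside the margin.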